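I start from the drawing. The first molecule is `[H]/[N:5]=[NH+:6]\[CH-:1]O`. C1 carries a hydroxyl group and a formal negative charge. Next to it sits N6, which carries a hydrogen and a formal positive charge. N6 is drawn with a double bond to N5, and N5 ends the chain with one hydrogen. The second molecule is `C[NH:7]C`. N7 carries two methyl groups and H7.

Now the product, `C[N:7](C)[NH:5][NH:6][CH2:1]O`. I go through the bonds one at a time. N7-H7 breaks. C1-H7 forms. N7-N5 forms. N5-N6 drops to a single bond. The formal charges on C1 and N6 are gone in the product. So the amine is split across the two ends of the three-atom chain: its hydrogen goes to carbon, its nitrogen goes to the terminal nitrogen.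

I count the reacting atoms: C1, N6, N5, N7, H7. At the saddle point they form a ring of five atoms.

The saddle point and the minima on both sides were optimised at B3LYP-D3(BJ)/def2-SVP in the gas phase. Every other level is a single point on those geometries.

What is open? How high is the barrier at the level of the geometries? By how much does the number move when I change the level, and which way?

I need a convention before any energy: unless something else is named, an energy here is an electronic energy at B3LYP-D3(BJ)/def2-SVP in the gas phase, and a barrier is counted from the separated molecules.

Shifts come before barriers. I begin with the level whose name stands closest to that of the geometries. The calculation gives this step away from it: set against B3LYP-D3(BJ)/def2-SVP, B3LYP/def2-SVP//B3LYP-D3(BJ)/def2-SVP raises the barrier, counted from the separated molecules, by 5.5 kcal/mol, both in electronic energy in the gas phase. I commit to that and move on. Next level: the calculation finds that, set against B3LYP-D3(BJ)/def2-SVP, M06-2X/def2-TZVP//B3LYP-D3(BJ)/def2-SVP raises the barrier, counted from the separated molecules, by 10.0 kcal/mol, both in electronic energy in the gas phase. One level remains. For it the calculation finds that, set against B3LYP-D3(BJ)/def2-SVP, ωB97M-V/def2-TZVP//B3LYP-D3(BJ)/def2-SVP raises the barrier, counted from the separated molecules, by 8.7 kcal/mol, both in electronic energy in the gas phase.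

Now the barriers themselves, in the same order of levels. According to the calculation, the barrier in electronic energy above the separated molecules in the gas phase, always with the saddle point and the minima on both sides as optimised at B3LYP-D3(BJ)/def2-SVP, comes to 32.4 kcal/mol at B3LYP-D3(BJ)/def2-SVP, 37.9 kcal/mol at B3LYP/def2-SVP, 42.4 kcal/mol at M06-2X/def2-TZVP and 41.1 kcal/mol at ωB97M-V/def2-TZVP.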